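`C[S@:8]([CH2:6][C:1](C=O)=[CH2:7])=[O:3]>>C[S:8][O:3][CH2:7][C:1](C=O)=[CH2:6]`

`C[S@@:8]([CH2:6][C:1](c1c(F)c(F)c(F)c(F)c1F)=[CH2:7])=[O:3]>>C[S:8][O:3][CH2:7][C:1](c1c(F)c(F)c(F)c(F)c1F)=[CH2:6]`

The pair shown is made of two reactions of a single class: each time, from left to right as drawn, a [2,3]-sigmatropic rearrangement of an allylic sulfoxide or selenoxide (the Mislow-Evans type).

Single change between the two structures: the formyl member carries a formyl group on C1, and the pentafluorophenyl member carries a pentafluorophenyl group on that same atom. The rest of the drawing runs alike in both members, so one description serves for the two.

Left-hand side: an allylic sulfoxide. S8 bears a methyl group and a double bond to O3, C6 is the methylene carbon linking S8 to C1, and C7 is the terminal methylene carbon, double-bonded to C1.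

Right-hand side: an open chain running S8, O3, C7, C1, with the methyl group on S8 and with C6 as the terminal methylene carbon.

New on the right-hand side: the bond C7-O3. Gone from the left-hand side: the bond C6-S8. C1-C6 rises to a double bond, C7-C1 drops to a single bond, and S8-O3 drops to a single bond.

The changed group stands on C1 on both sides. C1 is next to C6 and C7, the two carbons that lose or gain a bond to a heteroatom, and its own bonds to those two carbons trade their double and single character. On the left-hand side, S8 lies two bonds from C1 and O3 lies three. On the right-hand side, O3 lies two bonds from C1 and S8 lies three.

The four reaction energies are electronic energies, computed for the gas phase; either member's reaction energy is a difference between the reactant and the product, each at its lowest located minimum: right-hand side less left-hand side; lower means more negative or less positive, and a lower member is named only where the two differ by more than 1.0 kcal/mol; the same structures, those optimised at B3LYP-D3(BJ)/def2-SVP, are used at both levels.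

For the reaction energy at M06-2X/def2-TZVP the calculation returns 1.6 kcal/mol for the formyl member and -0.2 kcal/mol for the pentafluorophenyl member, so that the pentafluorophenyl member lies 1.8 kcal/mol lower.

The formyl member's reaction energy at ωB97M-V/def2-TZVP amounts to 3.5 kcal/mol, the pentafluorophenyl member's to 2.1 kcal/mol; the two differ by 1.4 kcal/mol, with the pentafluorophenyl member the lower.

The difference, the pentafluorophenyl member's reaction energy less the formyl member's, is what a formal exchange would cost or give: the pentafluorophenyl member's reaction forwards together with the formyl member's backwards.

The shifts from M06-2X/def2-TZVP to ωB97M-V/def2-TZVP are +1.9 kcal/mol (the formyl member) and +2.3 kcal/mol (the pentafluorophenyl member); the difference between the two changes by 0.4 kcal/mol, from -1.8 kcal/mol to -1.4 kcal/mol.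

In this class, where 155 pairs of 130 reactions are counted, this change of level shifts a reaction energy by 1.7 kcal/mol and the difference within a pair by 0.3 kcal/mol, median sizes; in eight pairs out of ten the difference changes by at most 0.5 kcal/mol; ranking is possible at M06-2X/def2-TZVP for 96 pairs: at ωB97M-V/def2-TZVP the ranking comes out the same in 83, opposite in none, too close to call in 13; the pairs counted for the class include this pair.

If a pair is a new one of this class, the difference at M06-2X/def2-TZVP is kept as the estimate at ωB97M-V/def2-TZVP, with 0.5 kcal/mol either way covering eight cases out of ten; of the 96 ranked pairs the ranking survives in 83; one reaction energy alone shifts by 1.7 kcal/mol in the median, at least double the 0.3 kcal/mol of a difference; what is measured is the change of level, not the error of either level.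

In this pair the difference changes by 0.4 kcal/mol, within the rule's 0.5 kcal/mol; the pentafluorophenyl member stays the lower member, at M06-2X/def2-TZVP and at ωB97M-V/def2-TZVP.

How often such an estimate holds was counted on some computed cases of the class; for further cases it may hold less often.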